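`CC(=O)[N-:4][N+:8](C)=[CH2:5].CO[C:1](C)=[CH2:3]>>CO[C@:1]1(C)[N:4](C(C)=O)[N:8](C)[CH2:5][CH2:3]1` Two bonds form in this step, C5-C3 and N4-C1. As drawn, one partner is an ylide of two adjacent nitrogen atoms, one bearing an acetyl group and a negative formal charge, the other a methyl group, a methylene end and a positive formal charge. The other partner is an alkene whose inner carbon carries a methoxy and a methyl group. The product is a saturated five-membered ring. In the calculation, where the path begins, the two partners lie side by side in one complex.

The IAO charges on the labelled atoms, at B3LYP-D3(BJ)/def2-SVP, in e, each at the reactant end of the path, at the transition state and at the product end: C5 -0.19, -0.13, -0.14; N8 0.18, 0.07, -0.15; N4 -0.39, -0.38, -0.15; C3 -0.43, -0.39, -0.27; C1 0.23, 0.27, 0.30. N8 is the methyl-bearing nitrogen of the ylide, drawn with the positive formal charge and a double bond to the methylene carbon C5, and the largest shift toward negative charge among the labelled atoms on the way to the transition state is N8's: 0.11 e. N8 is an end of neither new bond; it sits next to C5-C3 through C5 and next to N4-C1 through N4. Of the whole shift in charge on the labelled atoms the larger part lies after the transition state.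

Once more in the order reactant end of the path, transition state, product end, the bonds that change have these Wiberg orders (IAO basis, at B3LYP-D3(BJ)/def2-SVP): C5-C3 0.00, 0.38, 1.00; N4-C1 0.00, 0.18, 0.94; C5-N8 1.62, 1.41, 1.00; C3-C1 1.79, 1.47, 0.97. C5-C3 joins the two methylene ends of the partners, whereas N4-C1 joins the acetyl-bearing nitrogen to the alkene carbon that holds the methoxy group; the computed path shows that at the transition state C5-C3, which forms, has gone through 38% of its change in bond order, the most among the bonds that form or break, and N4-C1, which forms, through 19%, the least. The synchronicity at the transition state is 0.67: it is counted only over the bonds that form or break (C5-C3 and N4-C1), not over those that only change their order, and 1 would mean that all of them have gone through the same share of their change in bond order. The transition state has the endo shape, and the calculation gives a 12.5 kcal/mol barrier in electronic energy above the separated molecules at ωB97M-V/def2-TZVP//B3LYP-D3(BJ)/def2-SVP in the gas phase. Endo and exo go by the alkene's methyl group here, and not by its ether group.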